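Start with the ring of six atoms in which the bonds change at the saddle point of this reaction: `CC(C)[C@@:9](C)([CH3:6])[O:1][CH:5]=[O:2]>>CC(C)[C:9](C)=[CH2:6].[O:1]=[CH:5][OH:2]`. As drawn, from left to right, this step is an ester pyrolysis (syn elimination of an acid from a carboxylic or carbonic ester). Which atoms make up that ring? Going round it from the hydrogen, you meet H6, C6, C9, O1, C5, O2, and then H6 again.

What is the reactant? `CC(C)[C:9](C)([CH3:6])[O:1][CH:5]=[O:2]` is a formate ester of a tertiary alcohol, with seven carbons in all. Look at the ester group: C5 carries one hydrogen, a double bond to O2 and a single bond to O1, and O1 links C5 to C9. What sits on C9? It has four neighbours, namely O1, C6, a second methyl group and an isopropyl group, and it bears no hydrogen. C6 is a methyl carbon with three hydrogens, and H6 is one of them. The second methyl group and the isopropyl group carry no labels, and none of their bonds changes.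

Which bonds change? Take them in pairs, and you have six. At the hydrogen, H6-C6 breaks and H6-O2 forms, so H6 passes from carbon to oxygen. At the tertiary carbon, C9-O1 breaks and C6-C9 rises to a double bond. In the ester group, O1-C5 rises to a double bond and C5-O2 drops to a single bond, so the two oxygens exchange their roles on C5.

What do you have at the end? Two molecules stand where one stood. The alkene `[CH2:6]=[C:9](C)C(C)C` has six carbons and a new double bond, with C6 now a methylene end bearing two hydrogens. The other molecule is formic acid, `[O:1]=[CH:5][OH:2]`, with one carbon: O2 now bears the former H6, and O1 is its carbonyl oxygen.

Counted from the reactant at its lowest located minimum; in this class one molecule passes through the saddle point; all at B3LYP-D3(BJ)/def2-SVP, geometries and harmonic frequencies too, as an ideal gas at 298.15 K and 1 atm. A Gibbs free energy of activation adds to the electronic barrier the changes in zero-point energy, thermal enthalpy and, times minus the temperature, entropy. 38.7 kcal/mol in electronic energy, 33.6 kcal/mol in free energy: a correction of -5.1 kcal/mol. One molecule keeps its translation and nearly all its rotation: the entropy term alone comes to -0.8 kcal/mol. In the 208 reactions counted for this class the median correction is -4.8 kcal/mol, four in five from -5.8 kcal/mol to -3.8 kcal/mol; here it lies inside that range. For a further reaction of the class: its electronic barrier less 4.8 kcal/mol, margin 1.0 kcal/mol: enough in at least four of five counted reactions. Here: 38.7 kcal/mol less 4.8 kcal/mol leaves 33.9 kcal/mol, against 33.6 kcal/mol computed: 0.3 kcal/mol apart, inside the margin.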